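`CC(C)(c1ccc(C#N)cc1)[CH:9]=[O+:3][BH3-:1]`

Boron B1 carries three hydrogens, one of them H1, and is bonded to the carbonyl oxygen O3, while the carbonyl carbon C9 bears one hydrogen and stands next to a quaternary carbon with two methyl groups and a para-cyanophenyl ring: `CC(C)(c1ccc(C#N)cc1)[CH:9]=[O+:3][BH3-:1]>>CC(C)(c1ccc(C#N)cc1)[CH2:9][O:3][BH2:1]`. The step drawn here, read from left to right, is a hydride shift from boron to carbon in the Lewis adduct of a borane and a carbonyl compound. The molecule on the left is the adduct of borane with an aldehyde, and the cyano group sits on the ring opposite the quaternary carbon. It is neutral overall and carries two formal charges, a positive one on O3 and a negative one on B1. B1 and C9 share the neighbour O3, and the drawing shows no bond between B1 and C9. The molecule on the right is an alkoxyborane, an isomer of the adduct with no formal charge on any atom. Its new bond is H1-C9, and C9 is now a methylene carbon with two hydrogens. The B1-H1 bond is gone, which leaves B1 with two hydrogens and three bonds in all, where the adduct has four. In the same step C9-O3 drops to a single bond. The quaternary carbon next to C9 carries no hydrogen of its own.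

In this class one molecule becomes another; energies, geometries and harmonic frequencies alike come from B3LYP-D3(BJ)/def2-SVP, gas phase; both reaction energies are taken between the reactant and the product, each at its lowest located minimum, the reactant side's energy being taken off the product side's; free energies are for ideal gases at 298.15 K, each species at 1 atm. This step has an electronic reaction energy of -38.6 kcal/mol; in free energy it stands at -35.8 kcal/mol: a correction of +2.8 kcal/mol. The number of molecules stays the same, so translation and nearly all rotation carry over: the entropy term alone comes to +0.5 kcal/mol; beside the entropy term stands +2.3 kcal/mol of zero-point energy and thermal enthalpy. Leaving the class aside and counting all 14,077 computed steps in which one molecule becomes another, none larger than 26 non-hydrogen atoms, the median of the corrections is 0.0 kcal/mol and four in five fall between -1.7 kcal/mol and +2.8 kcal/mol; a step of an unknown class can go by its electronic reaction energy alone, give or take 2.8 kcal/mol. Set apart as this class, 253 counted steps show a median correction of +2.8 kcal/mol, with +1.7 kcal/mol to +3.7 kcal/mol for four in five; the step told here stands inside that range. Knowing the class sharpens the estimate: add 2.8 kcal/mol to the electronic reaction energy of a further step to reach the one in free energy, margin 1.1 kcal/mol, that range's farthest reach from its median; neither margin says how accurate a reaction energy is at this level: each measures the spread of the correction. Worked on this step, the rule by the count of molecules keeps -38.6 kcal/mol; computed: -35.8 kcal/mol; 2.8 kcal/mol apart, inside the count's margin of 2.8 kcal/mol. The class's rule on this step: -38.6 kcal/mol plus 2.8 kcal/mol gives -35.8 kcal/mol, which is the computed value to the tenth; here the class's rule comes nearer.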